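`COc1ccc([C:4]2=[CH:5][C@@:3]3(F)[C:10](=O)[O:11][C@@H:8]2[CH:1]=[CH:7]3)cc1>>O=[C:10]=[O:11].COc1ccc(-[c:4]2[cH:8][cH:1][cH:7][c:3](F)[cH:5]2)cc1`

`O=[C:10]1[O:11][C@@H:8]2[CH:1]=[CH:7][C@@:3]1(F)[CH:5]=[CH:4]2>>O=[C:10]=[O:11].F[c:3]1[cH:7][cH:1][cH:8][cH:4][cH:5]1`

The two reactions drawn here belong to one class: read from left to right, each is a retro-Diels-Alder loss of carbon dioxide from the bicyclic adduct of a 2-pyrone and an alkyne.

Same in both: a bicyclic skeleton with two bridgehead carbons, C3 and C8, joined by three bridges. One bridge is the ester link, with carbonyl carbon C10 on C3 and ring oxygen O11 on C8. The second is the double bond between C7 and C1, with C7 on C3 and C1 on C8. The third is the double bond between C5 and C4, with C5 on C3 and C4 on C8. Fluorine sits on bridgehead C3, and C8 carries a hydrogen.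

The 4-methoxyphenyl member and the hydrogen member go through the same drawn change: C3-C10 breaks and C8-O11 breaks, and no new bond is drawn between atoms that were apart. C10 and O11 leave with the carbonyl oxygen as carbon dioxide. The remaining carbons C3, C5, C4, C8, C1 and C7 end up as a benzene ring with fluorine on C3.

The one thing changed is the group on C4: a 4-methoxyphenyl group in the 4-methoxyphenyl member, a hydrogen in the hydrogen member. C4 is at neither end of a breaking bond. It is bonded directly to C8, which loses O11, and it is two bonds from C3 by way of C5. So the changed group sits next to a reacting atom.

Besides carbon dioxide, the hydrogen member gives fluorobenzene. The 4-methoxyphenyl member gives a biaryl, with the fluorine and the 4-methoxyphenyl group meta to each other on the new benzene ring.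

No structure is optimised anew for the other kind of energy: geometries and harmonic frequencies are those of B3LYP-D3(BJ)/def2-SVP; the barriers are given at B3LYP-D3(BJ)/def2-SVP, in the gas phase, all of them; both members' barriers are counted from the reactant at its lowest located minimum; at 1.0 kcal/mol or less a gap counts as too close to call; zero-point-corrected means that the zero-point energy of the harmonic vibrations is added to the electronic energy.

The 4-methoxyphenyl member's barrier stands at 14.6 kcal/mol and the hydrogen member's at 13.1 kcal/mol in electronic energy: the hydrogen member has the lower barrier, by 1.5 kcal/mol.

In the zero-point-corrected energy the calculation gives 12.9 kcal/mol for the 4-methoxyphenyl member and 11.6 kcal/mol for the hydrogen member; the hydrogen member's is the lower by 1.3 kcal/mol.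

Between electronic energy and the zero-point-corrected energy the two barriers move by -1.7 kcal/mol (the 4-methoxyphenyl member) and -1.5 kcal/mol (the hydrogen member); the gap, the hydrogen member's barrier less the 4-methoxyphenyl member's, goes from -1.5 kcal/mol to -1.3 kcal/mol: a move of 0.2 kcal/mol.

Among 329 counted pairs that 247 reactions of the class form, barriers move by 1.7 kcal/mol in the median, gaps by 0.1 kcal/mol, each taken without its sign; in eight of ten pairs the gap moves by 0.2 kcal/mol at most; the order that is called in electronic energy, in 129 pairs, stands in the zero-point-corrected energy in 123, is turned round in none and is too close to call in 6; the class's count takes in this pair too.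

For a further pair of this class, the gap in the zero-point-corrected energy is estimated as the gap in electronic energy, plus or minus 0.2 kcal/mol in eight cases of ten; a barrier by itself moves by 1.7 kcal/mol in the median, at least twice as far as a gap (0.1 kcal/mol); none of these numbers says how accurate the harmonic treatment is.

Here the gap moves by 0.2 kcal/mol, which is within the allowance of 0.2 kcal/mol; the hydrogen member has the lower barrier in electronic energy and in the zero-point-corrected energy alike: the order holds.

How often such an estimate holds was counted on some computed cases of the class; for further cases it may hold less often.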